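Which bonds change, between which labelled atoms, in the step `C[CH:2]=[N+:7]=[N-:9].C/[N:4]=[CH:1]/CC(F)(F)F>>C[C@H:2]1[N:7]=[N:9][N:4](C)[C@H:1]1CC(F)(F)F`, and what sits at its reacting atoms?

As drawn, from left to right, this step is a 1,3-dipolar cycloaddition of a diazo compound to an imine.

The diazo compound `C[CH:2]=[N+:7]=[N-:9]` has its reacting carbon, C2, bearing one methyl group and one hydrogen. C2 is double-bonded to N7, which carries the formal plus charge, and N7 is double-bonded to the terminal N9, which carries the formal minus charge. The imine `C/[N:4]=[CH:1]/CC(F)(F)F` has a methyl group on its nitrogen, N4. Its carbon, C1, bears one hydrogen and a methylene group, and that methylene group carries the trifluoromethyl group.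

Two bonds form: C2-C1 joins the two carbons, and N9-N4 joins the terminal nitrogen of the diazo group to the imine nitrogen. C2-N7 drops to a single bond, and C1-N4 drops to a single bond. The product `C[C@H:2]1[N:7]=[N:9][N:4](C)[C@H:1]1CC(F)(F)F` is a ring of five atoms, with C2 and C1 drawn as stereocentres. The formal charges on N7 and N9 are absent from it.

One level serves throughout, B3LYP-D3(BJ)/def2-SVP, and the energies are electronic; a barrier is counted from the separated molecules; nothing was optimised in a solvent model: the gas-phase geometries are kept, and the energy in such a model is computed on them as they are.

This step has a barrier of 13.6 kcal/mol in a conductor-like polarizable continuum model of acetonitrile and one of 13.1 kcal/mol in the SMD (solvation model based on density) continuum model of acetonitrile; the shift with the change of model is -0.5 kcal/mol.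

Looking at all 65 counted steps of this class, the median shift of the barrier is -0.9 kcal/mol; eight of ten lie between -1.5 kcal/mol and -0.4 kcal/mol; this step, itself counted, lies within that span.

For a further step that belongs to this class, its barrier in the conductor-like model of acetonitrile less 0.9 kcal/mol stands for the one in the SMD model of acetonitrile, plus or minus 0.6 kcal/mol, the span's greatest distance from the median; that margin is on the change of model alone; more than half of the median shift is margin here (0.6 kcal/mol of 0.9 kcal/mol): the direction carries to a further step, the size much less so.

Taking this step as the case, 13.6 kcal/mol less 0.9 kcal/mol is 12.7 kcal/mol; the calculation in the SMD model of acetonitrile gives 13.1 kcal/mol, a distance of 0.4 kcal/mol, inside the margin; the barrier in the conductor-like model of acetonitrile, left as it is, lies 0.5 kcal/mol from the value computed in the SMD model of acetonitrile.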